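Two bonds have to be made in `CC(=O)[CH:8]=[N+:2]=[N-:6].COC(OC)[C:3](C)=[CH2:1]>>COC(OC)[C@@:3]1(C)[N:6]=[N:2][C@@H:8](C(C)=O)[CH2:1]1`: C8-C1 forms between the diazo carbon and the methylene end of the alkene, and N6-C3 forms between the terminal nitrogen and the substituted alkene carbon. As drawn, no bond breaks outright, and no atom leaves either molecule. C8-N2 drops to a single bond, and C1-C3 drops to a single bond. The drawn product is a ring of five atoms, C8, N2, N6, C3 and C1, with the acetyl group on C8 and the methyl and dimethoxymethyl groups on C3. As drawn, from left to right, this step is a 1,3-dipolar cycloaddition of a diazo compound to an alkene. The optimised saddle point has the reacting atoms in a ring of five atoms and is s-trans: the carbonyl group on C8 has its oxygen on the side of its bond to C8 away from the double bond C8-N2.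

How high is this saddle point above the two starting molecules? And how many numbers can that one height become as the kind of energy is varied? Energies are given in electronic energy at ωB97M-V/def2-TZVP//B3LYP-D3(BJ)/def2-SVP in the gas phase and a barrier is counted from the separated molecules, unless something else is named. On that footing the step has a barrier of 15.8 kcal/mol at ωB97M-V/def2-TZVP//B3LYP-D3(BJ)/def2-SVP in the gas phase, in electronic energy, above the separated molecules.

Zero-point energy is the next term to enter, and with it the step has a barrier of 17.2 kcal/mol at ωB97M-V/def2-TZVP//B3LYP-D3(BJ)/def2-SVP in the gas phase, in electronic energy with zero-point energy, above the separated molecules. At B3LYP-D3(BJ)/def2-SVP in the gas phase, electronic energy with zero-point energy in place of electronic energy raises the barrier, counted from the separated molecules, by 1.4 kcal/mol. The next kind of energy is the enthalpy, which gives a barrier of 16.6 kcal/mol at ωB97M-V/def2-TZVP//B3LYP-D3(BJ)/def2-SVP in the gas phase, in enthalpy, above the separated molecules. At B3LYP-D3(BJ)/def2-SVP in the gas phase, enthalpy in place of electronic energy moves the barrier, counted from the separated molecules, by 0.8 kcal/mol: the two values count as about the same.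

What does free energy make of the same saddle point? With harmonic vibrations the step has a barrier of 30.9 kcal/mol at ωB97M-V/def2-TZVP//B3LYP-D3(BJ)/def2-SVP in the gas phase, in free energy (harmonic, 1 atm), above the separated molecules. At B3LYP-D3(BJ)/def2-SVP in the gas phase, free energy (harmonic, 1 atm) in place of electronic energy raises the barrier, counted from the separated molecules, by 15.1 kcal/mol.

The vibrations can also be handled in another way. The treatment of low modes after Grimme gives each vibration an entropy between that of a harmonic oscillator and that of a free rotor, closer to the rotor the softer the vibration, and leaves zero-point energy and enthalpy harmonic. With that treatment the step has a barrier of 31.4 kcal/mol at ωB97M-V/def2-TZVP//B3LYP-D3(BJ)/def2-SVP in the gas phase, in free energy (low modes after Grimme, 1 atm), above the separated molecules. At B3LYP-D3(BJ)/def2-SVP in the gas phase, free energy (low modes after Grimme, 1 atm) in place of electronic energy raises the barrier, counted from the separated molecules, by 15.6 kcal/mol.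

The standard state is the remaining choice. In the harmonic treatment the other standard state gives a barrier of 29.0 kcal/mol at ωB97M-V/def2-TZVP//B3LYP-D3(BJ)/def2-SVP in the gas phase, in free energy (harmonic, 1 M), above the separated molecules. At B3LYP-D3(BJ)/def2-SVP in the gas phase, free energy (harmonic, 1 M) in place of electronic energy raises the barrier, counted from the separated molecules, by 13.2 kcal/mol. The low modes after Grimme, with that same standard state, give a barrier of 29.5 kcal/mol at ωB97M-V/def2-TZVP//B3LYP-D3(BJ)/def2-SVP in the gas phase, in free energy (low modes after Grimme, 1 M), above the separated molecules. At B3LYP-D3(BJ)/def2-SVP in the gas phase, free energy (low modes after Grimme, 1 M) in place of electronic energy raises the barrier, counted from the separated molecules, by 13.7 kcal/mol.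

All of these values belong to one saddle point: the structure stays, and the accounting differs. Where does the step lead? The step has a reaction energy of -28.6 kcal/mol at ωB97M-V/def2-TZVP//B3LYP-D3(BJ)/def2-SVP in the gas phase, in electronic energy, between the minima at the two ends of the path. The path shows a reaction energy of -20.7 kcal/mol at B3LYP-D3(BJ)/def2-SVP in the gas phase, in electronic energy, between the minima at the two ends of the path.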